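`C[N+:9](C)([O-:8])[CH2:3]/[CH:4]=[CH:5]/C1CC1>>C[N:9](C)[O:8][C@@H:5](C1CC1)[CH:4]=[CH2:3]`

`C[N+:9](C)([O-:8])[CH2:3]/[CH:4]=[CH:5]/C1OCCO1>>C[N:9](C)[O:8][C@@H:5](C1OCCO1)[CH:4]=[CH2:3]`

Each of the two reactions drawn here, read from left to right, is a [2,3]-Meisenheimer rearrangement of an allylic amine oxide.

The single change between the two structures is the group on C5: a cyclopropyl group in the cyclopropyl member, a 1,3-dioxolan-2-yl group in the 1,3-dioxolan-2-yl member. The cyclopropyl group is a three-membered ring of carbon atoms. The 1,3-dioxolan-2-yl group is a five-membered ring with two oxygen atoms, attached through the carbon that lies between them. The rest of each reactant is the same. N9 carries two methyl groups, a formal positive charge and O8, which has a formal negative charge. The fourth bond of N9 goes to C3, the methylene end of an allyl chain that runs through C4 to C5, with the drawn double bond between C4 and C5. In both members C5-O8 forms and C3-N9 breaks, in the same step. C4-C5 drops to a single bond, and C3-C4 rises to a double bond. C5, which bears the varied group, is thus itself an atom that gains a bond. Each product is a neutral hydroxylamine ether: N9 is bonded to O8, and O8 to C5, a stereocentre that also holds a vinyl group made up of C4 and C3.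

Either member's barrier starts from the reactant at its lowest located minimum; both levels use one set of geometries, optimised at B3LYP-D3(BJ)/def2-SVP; all barriers here are electronic energies in the gas phase; a gap is called only where it is larger than 1.0 kcal/mol.

At B3LYP/def2-SVP the barrier is 10.7 kcal/mol for the cyclopropyl member and 9.5 kcal/mol for the 1,3-dioxolan-2-yl member; the 1,3-dioxolan-2-yl member's is the lower by 1.2 kcal/mol.

For the cyclopropyl member the barrier at B3LYP-D3(BJ)/def2-SVP is 9.9 kcal/mol, for the 1,3-dioxolan-2-yl member it is 9.0 kcal/mol; with 0.9 kcal/mol between the two, the barriers are too close to call.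

Between B3LYP/def2-SVP and B3LYP-D3(BJ)/def2-SVP the two barriers move by -0.8 kcal/mol (the cyclopropyl member) and -0.5 kcal/mol (the 1,3-dioxolan-2-yl member): the gap (the 1,3-dioxolan-2-yl member's barrier less the cyclopropyl member's) goes from -1.2 kcal/mol to -0.9 kcal/mol and so moves by 0.3 kcal/mol.

For the 128 pairs counted in this class, which 81 reactions make up, 0.7 kcal/mol is the median size of a barrier's move and 0.4 kcal/mol that of a gap's; eight of ten gaps move by 0.6 kcal/mol or less; 71 of the pairs have a gap that is called at B3LYP/def2-SVP: at B3LYP-D3(BJ)/def2-SVP the order is kept in 57 of these, turned round in none and too close to call in 14; this pair is one of those counted.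

When a further pair of the class is taken up, carry the gap over from B3LYP/def2-SVP to B3LYP-D3(BJ)/def2-SVP unchanged and allow 0.6 kcal/mol, which covers eight cases of ten; against a gap's 0.4 kcal/mol, a barrier's own median move is 0.7 kcal/mol: more, but not twice as much; how true either level is lies outside these numbers.

This pair's gap moves by 0.3 kcal/mol, within the allowance of 0.6 kcal/mol; and the order that is called at B3LYP/def2-SVP cannot be called at B3LYP-D3(BJ)/def2-SVP.

How often such an estimate holds was counted on some computed cases of the class; for further cases it may hold less often.

With the geometries unchanged, a better level, ωB97M-V/def2-TZVP, gives barriers of 20.1 kcal/mol for the cyclopropyl member and 19.7 kcal/mol for the 1,3-dioxolan-2-yl member.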